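On seeing `O=S(=O)(/C=C/c1ccc(O)c(O)c1)C[C@@H]1CCC[N@+:8]1([CH2:7][CH:9]=[CH2:4])[O-:6]>>C(/S(=O)(=O)C[C@@H]1CCC[N:8]1[O:6][CH2:4][CH:9]=[CH2:7])=C\c1ccc(c(c1)O)O`, the forecaster pictured one cyclic shift of the allyl group from N8 to O6.

This is a [2,3]-sigmatropic shift of an N-allyl amine oxide.

What would the barrier depend on? The forecaster reasoned that the step should be strongly exothermic. It argued that the charge separation between N8 and O6 would vanish and that a strong carbon-oxygen bond would form. It thought that O6 should be very nucleophilic in the gas phase. The forecaster judged that the sulfonylmethyl group next to N8 should help the cleavage a little. The forecaster concluded that these factors should make the barrier an easy one.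

And what would the two changing bonds measure at the saddle point? The forecaster reasoned that so exothermic a step should have an early transition state. It expected the weak bond C7-N8 to stretch readily all the same. It expected the forming bond C4-O6 to be long there and distant from its final length.

Behind both geometries and energies stands OrbMol v2 (a neural network potential). One convention applies: energies are gas-phase electronic energy, measured from the path's first minimum.

How large is the barrier, then? The computation yields a 24.9 kcal/mol barrier. The blind guess of 15.0 kcal/mol for the barrier turned out 9.9 kcal/mol too low. The path began from one initial conformer.

What energy separates the two sides of the step? The balance comes out as a -9.4 kcal/mol reaction energy, from one end of the path to the other.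

What has to be known next is where the atoms stand at the transition state. GFN2-xTB supplied the Wiberg bond orders. As drawn, C4-C9 becomes single and C9-C7 becomes double. How much of that change shows at the transition state? The allyl fragment carries a bond order of 1.48 for C9-C7 at the saddle point and a bond order of 1.38 for C4-C9.

Now C7-N8, which breaks: how long is it in the reactant? The calculation finds C7-N8 of length 1.51 Å at the path's reactant end. And at the transition state? Next comes a bond order of 0.38 for C7-N8 at the saddle point, with C7-N8 measuring 1.95 Å at the transition state. The forecast of 1.95 Å for C7-N8 proved right to the printed digit.

That leaves C4-O6, which forms. How long is it in the product? The computed structure shows C4-O6 at 1.42 Å at the end of the path. What does the transition state show for it? Here stands a bond order of 0.50 for C4-O6 at the transition state, with C4-O6 at 1.86 Å in the transition structure. The guess of 2.15 Å for C4-O6 proved 0.29 Å too long. The potential was fitted to ωB97M-V with def2-TZVPD. The energy of the saddle point was lowered by three tenths of a kcal/mol, a correction fitted to DFT on related steps.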